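`CO[C:7]1=[CH:4][CH:2]=[CH:5]C1.N#C[C:9]#[CH:8]`

Which bonds have to be made and broken between C7, C8, C5 and C9 in `CO[C:7]1=[CH:4][CH:2]=[CH:5]C1.N#C[C:9]#[CH:8]>>CO[C@@:7]12C[C@@H:5]([CH:2]=[CH:4]1)[C:9](C#N)=[CH:8]2`? The step drawn here, read from left to right, is a Diels-Alder reaction with an alkyne as the dienophile.

What are the two molecules? The diene `CO[C:7]1=[CH:4][CH:2]=[CH:5]C1` is a five-membered ring of carbon atoms. C7-C4 and C2-C5 are its double bonds, and the single bond C4-C2 joins them. The fifth ring atom, an unlabelled methylene carbon, links C7 and C5. A methoxy group sits on C7, and C4, C2 and C5 each bear one hydrogen. The alkyne `[CH:8]#[C:9]C#N` is a short open chain: C8 and C9 share a triple bond, C8 bears one hydrogen, and C9 bears a cyano group.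

Which atoms become bonded? The methoxy-bearing end of the diene, C7, joins the hydrogen-bearing end of the alkyne, C8: the new bond is C7-C8. The other end of the diene, C5, joins the cyano-bearing carbon, C9: the new bond is C5-C9. Two bonds form, and none of the drawn bonds breaks.

What becomes of the bonds already there? C7-C4 drops to a single bond, and C2-C5 drops to a single bond. Between them, C4-C2 rises to a double bond. In the alkyne, C8-C9 drops from a triple bond to a double bond.

What shape do the reacting atoms take? At the saddle point, C7, C4, C2, C5, C9 and C8 form a ring of six atoms.

What is new in the product `CO[C@:7]12[CH:4]=[CH:2][C@H:5](C1)[C:9](C#N)=[CH:8]2`? It is bicyclic, and the methylene carbon is now a one-atom bridge between C7 and C5. C7 bears the methoxy group, the bridge, C4 and C8. C5 bears its hydrogen, the bridge, C2 and C9.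

Counted from the separated molecules; in this class two molecules meet at the saddle point; all at B3LYP-D3(BJ)/def2-SVP, geometries and harmonic frequencies too, as ideal gases at 298.15 K and 1 atm each. A Gibbs free energy of activation adds to the electronic barrier the changes in zero-point energy, thermal enthalpy and, times minus the temperature, entropy.

This reaction's barrier: 11.2 kcal/mol in electronic energy, 23.3 kcal/mol in free energy; the correction is +12.1 kcal/mol. Two molecules become one unit at the saddle point, so free motion turns into vibration: the entropy term alone comes to +11.8 kcal/mol.

In the 78 reactions counted for this class the median correction is +12.2 kcal/mol, four in five from +11.3 kcal/mol to +12.6 kcal/mol; here it lies inside that range. What to try on a further reaction of the class: add 12.2 kcal/mol, allow a margin of 0.9 kcal/mol; at least four cases in five stayed inside that. For this reaction the sum is 23.4 kcal/mol, the computed barrier 23.3 kcal/mol: a gap of 0.1 kcal/mol, inside the margin.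

How often such an estimate holds was counted on some computed cases of the class; for further cases it may hold less often.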